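`C=[C:8]1N[C:2](=O)[CH:5]=[C:1]1O`

Three bonds have to be rearranged outright: C2-C8 forms, while C2-C5 breaks and C1-C8 breaks. The starting molecule `C=[C:8]1N[C:2](=O)[CH:5]=[C:1]1O` is a ring of five atoms. In it C8 carries the methylene group outside the ring and is joined to the nitrogen, the nitrogen is joined to the carbonyl carbon C2, C2 to C5, C5 by a double bond to C1, and C1, which bears the hydroxyl group, closes the ring back to C8. Cutting the ring on both sides of the two-carbon unit sets that unit free. C1-C5 rises to a triple bond as drawn, and the fragment leaves as `O[C:1]#[CH:5]`. The remaining atoms C8, nitrogen and C2 are tied up by the new bond into the ring of three atoms of `C=[C:8]1N[C:2]1=O`, which keeps both the carbonyl group and the methylene group. The whole change reads `C=[C:8]1N[C:2](=O)[CH:5]=[C:1]1O>>O[C:1]#[CH:5].C=[C:8]1N[C:2]1=O`.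

At the saddle point the reacting atoms C1, C5, C2 and C8 form a ring of four atoms. The saddle point and the minima on both sides of it were optimised at B3LYP-D3(BJ)/def2-SVP in the gas phase; every other level enters as a single point on those geometries. Two questions are open. How high is the barrier of this step? By how much does the number move when the level is changed while the geometries stay as they are?

A convention comes before any energy: unless something else is named, an energy here is an electronic energy at B3LYP-D3(BJ)/def2-SVP in the gas phase, and a barrier is counted from the minimum at the reactant end of the path.

The shifts are taken in the order of the level names, beginning with the geometry's own level stripped of its dispersion term. According to the calculation, at B3LYP-D3(BJ)/def2-SVP, in electronic energy, the D3(BJ) dispersion term moves the barrier, counted from the minimum at the reactant end of the path, by 0.5 kcal/mol, which counts as about the same. Next comes the other hybrid level with its own basis set: in electronic energy in the gas phase, the change from B3LYP-D3(BJ)/def2-SVP to M06-2X/def2-TZVP//B3LYP-D3(BJ)/def2-SVP lowers the barrier, counted from the minimum at the reactant end of the path, by 3.4 kcal/mol. For the third level the result is that in electronic energy in the gas phase, the change from B3LYP-D3(BJ)/def2-SVP to ωB97M-V/def2-TZVP//B3LYP-D3(BJ)/def2-SVP lowers the barrier, counted from the minimum at the reactant end of the path, by 2.0 kcal/mol.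

With the shifts in hand, the barriers themselves can be set side by side in the same order of levels: on the geometries optimised at B3LYP-D3(BJ)/def2-SVP, the saddle point's and those of the minima on both sides, the barrier in electronic energy above the minimum at the reactant end of the path in the gas phase comes to 153.0 kcal/mol at B3LYP-D3(BJ)/def2-SVP, 152.5 kcal/mol at B3LYP/def2-SVP, 149.6 kcal/mol at M06-2X/def2-TZVP and 151.0 kcal/mol at ωB97M-V/def2-TZVP.

What does the step cost between its two end points? At the geometry's own level the computed answer is a 108.7 kcal/mol reaction energy in electronic energy between the minima at the two ends of the path at B3LYP-D3(BJ)/def2-SVP in the gas phase. Leaving out the dispersion term yields a 107.5 kcal/mol reaction energy in electronic energy between the minima at the two ends of the path at B3LYP/def2-SVP//B3LYP-D3(BJ)/def2-SVP in the gas phase. The next level in the series has a 102.5 kcal/mol reaction energy in electronic energy between the minima at the two ends of the path at M06-2X/def2-TZVP//B3LYP-D3(BJ)/def2-SVP in the gas phase. The series closes with a 106.4 kcal/mol reaction energy in electronic energy between the minima at the two ends of the path at ωB97M-V/def2-TZVP//B3LYP-D3(BJ)/def2-SVP in the gas phase.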